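Let us start with what is drawn. In `CC(=O)[C:1]#[N+:2][O-:7]` an acetyl group sits on C1, N2 bears the formal positive charge and O7 the negative one. In `C/[CH:6]=[CH:8]/C(F)(F)F` a methyl group sits on C6 and a trifluoromethyl group on C8, on opposite sides of the double bond. C1-C6 forms and O7-C8 forms, and the product `CC(=O)[C:1]1=[N:2][O:7][C@H:8](C(F)(F)F)[C@H:6]1C` holds a ring of five atoms.

What would one say with no computer at hand? The forecaster reasoned that cycloadditions of this kind to simple alkenes should have moderate barriers. It reasoned that withdrawing groups on both partners would weaken the orbital interaction compared with a push-pull pairing, and that the second substituent on the alkene would add a further cost. The barrier was expected to lie somewhat above that of the simplest parent case. For the reaction energy the forecaster argued that two pi bonds would be traded for two sigma bonds in an unstrained ring, so that much energy should be released. It thought that conjugation of the acetyl group with the new carbon-nitrogen double bond would add a little on top.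

Now we need a convention for the energies: the level is ωB97M-V/def2-TZVP//B3LYP-D3(BJ)/def2-SVP in the gas phase and the energies are given in electronic energy, unless something else is named; a barrier is counted from the separated molecules. For our saddle point the calculation gives a barrier of 11.4 kcal/mol in electronic energy above the separated molecules at ωB97M-V/def2-TZVP//B3LYP-D3(BJ)/def2-SVP in the gas phase. The blind forecast of 14.0 kcal/mol for the barrier in electronic energy above the separated molecules at ωB97M-V/def2-TZVP//B3LYP-D3(BJ)/def2-SVP in the gas phase came out 2.6 kcal/mol too high. On the other side of the hill we find a -52.9 kcal/mol reaction energy in electronic energy between the separate, relaxed molecules of the two sides at ωB97M-V/def2-TZVP//B3LYP-D3(BJ)/def2-SVP in the gas phase. As for that number, the blind forecast of -44.0 kcal/mol for the reaction energy in electronic energy between the separate, relaxed molecules of the two sides at ωB97M-V/def2-TZVP//B3LYP-D3(BJ)/def2-SVP in the gas phase came out 8.9 kcal/mol too high.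

From where do we count? The two partners form a complex on their way in, and from that zero the same saddle point shows a barrier of 17.4 kcal/mol in electronic energy above the complex of the two partners at ωB97M-V/def2-TZVP//B3LYP-D3(BJ)/def2-SVP in the gas phase. At the geometry's own level, counted from the complex of the two partners the barrier in electronic energy at B3LYP-D3(BJ)/def2-SVP in the gas phase is 8.9 kcal/mol higher than counted from the separated molecules. One caution: in a basis of this size each partner borrows the other's basis functions once the two are close, which lowers the complex and the transition state by a few kcal/mol against the separated molecules (basis-set superposition).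

Then we keep the geometries and change the level: the barrier in electronic energy above the separated molecules in the gas phase, always with the saddle point and the minima on both sides as optimised at B3LYP-D3(BJ)/def2-SVP, comes to 6.6 kcal/mol at B3LYP-D3(BJ)/def2-SVP, 9.4 kcal/mol at M06-2X/6-31G(d), 13.8 kcal/mol at M06-2X/def2-TZVP and 11.4 kcal/mol at ωB97M-V/def2-TZVP. Against the geometry's own level, going from B3LYP-D3(BJ)/def2-SVP to M06-2X/6-31G(d)//B3LYP-D3(BJ)/def2-SVP, in electronic energy in the gas phase, raises the barrier, counted from the separated molecules, by 2.9 kcal/mol. With the other basis, going from B3LYP-D3(BJ)/def2-SVP to M06-2X/def2-TZVP//B3LYP-D3(BJ)/def2-SVP, in electronic energy in the gas phase, raises the barrier, counted from the separated molecules, by 7.2 kcal/mol.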